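`COC(=O)[C:6]1=[C:3](c2ncco2)[N:5](C)[C:1](=[O:4])[C:9]1=[O:8]>>COC(=O)[C:6](/[C:3](c1ncco1)=[N:5]/C)=[C:9]=[O:8].[C-:1]#[O+:4]`

`COC(=O)[C:6]1=[C:3](C(F)(F)F)[N:5](C)[C:1](=[O:4])[C:9]1=O>>COC(=O)[C:6](/[C:3](C(F)(F)F)=[N:5]/C)=[C:9]=O.[C-:1]#[O+:4]`

The two reactions shown share their class: either one, taken from left to right as drawn, is a loss of carbon monoxide from a pyrrole-2,3-dione to an imidoylketene.

The oxazol-2-yl member and the trifluoromethyl member share a five-membered ring on the left-hand side. Its atoms are C1, C9, C6, C3 and N5: N5 carries a methyl group, C6 a methyl ester, and C1 and C9 each a carbonyl oxygen. On the right-hand side of each reaction stand two molecules: carbon monoxide, made up of C1 and O4, and an open chain running N5, C3, C6, C9, with the ketene unit at its end.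

Two bonds of the left-hand side are gone: N5-C1 and C1-C9 break. No bond joins two atoms that were apart on the left-hand side. Among the bonds that remain, N5-C3 rises to a double bond, that of the imine. C9-C6 rises to a double bond, that of the ketene. C6-C3 drops to a single bond. C1-O4, drawn double on the left-hand side, is the triple bond of carbon monoxide on the right-hand side.

The one group that is changed sits on C3, itself an atom whose bonds change. In the oxazol-2-yl member it is an oxazole ring, bound through the carbon between its nitrogen and its oxygen. In the trifluoromethyl member it is a carbon bearing three fluorines. On the left-hand side the group stands on a ring atom next to N5, one end of the broken N5-C1. On the right-hand side it stands on the imine carbon, next to C6 of the ketene unit.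

Only the kind of energy changes; level and medium stay B3LYP-D3(BJ)/def2-SVP and the gas phase; structures are not part of the comparison: reactants and products are those of B3LYP-D3(BJ)/def2-SVP, and so are the harmonic frequencies; lower means more negative or less positive, and a lower member is named only where the two differ by more than 1.0 kcal/mol; one definition serves both members: right-hand side less left-hand side, taken between the separate, relaxed molecules of the two sides; the zero-point-corrected energy of a molecule is its electronic energy together with what its harmonic vibrations hold at absolute zero.

Taken in electronic energy, the reaction energy is 38.5 kcal/mol in the oxazol-2-yl member's case and 35.2 kcal/mol in the trifluoromethyl member's: a difference of 3.3 kcal/mol, and the trifluoromethyl member lies lower.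

In the zero-point-corrected energy the reaction energy of the oxazol-2-yl member is 33.8 kcal/mol and that of the trifluoromethyl member 30.6 kcal/mol; the trifluoromethyl member's reaction energy is the lower of the two, by 3.2 kcal/mol.

Subtracting the oxazol-2-yl member's reaction energy from the trifluoromethyl member's gives the energy of a formal exchange: the trifluoromethyl member's reaction forwards, the oxazol-2-yl member's backwards.

As the kind of energy changes, the oxazol-2-yl member's reaction energy shifts by -4.7 kcal/mol, the trifluoromethyl member's by -4.6 kcal/mol: the difference goes from -3.3 kcal/mol to -3.2 kcal/mol, a change of 0.1 kcal/mol.

For this class the count runs over 202 pairs, which draw on 139 reactions: by size, reaction energies shift by 4.8 kcal/mol in the median and differences change by 0.1 kcal/mol; eight in ten differences change by no more than 0.2 kcal/mol; of 150 pairs with a lower member in electronic energy, that member is still the lower in the zero-point-corrected energy in 149, the other one in none, and the call is too close in 1; that count includes this pair.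

On a further pair from this class, estimate the difference in the zero-point-corrected energy by the one in electronic energy; eight times out of ten the two lie within 0.2 kcal/mol; in 149 of the 150 ranked pairs the lower member stays the same; the 0.1 kcal/mol of a difference compares with 4.8 kcal/mol for a reaction energy on its own: at least double; the counts compare one setting with the other and give no verdict on the harmonic treatment.

This pair: a change of 0.1 kcal/mol in the difference, within the 0.2 kcal/mol that covers eight pairs in ten; in electronic energy as in the zero-point-corrected energy, the lower reaction energy belongs to the trifluoromethyl member.

How often such an estimate holds was counted on some computed cases of the class; for further cases it may hold less often.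

B3LYP-D3(BJ)/def2-SVP puts the electronic reaction energies too high: on the same geometries ωB97M-V/def2-TZVP gives +26.9 kcal/mol for the oxazol-2-yl member and +24.4 kcal/mol for the trifluoromethyl member.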